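`O[NH:9][C:7](=[CH2:4])[CH:5]=[CH2:6]`

N9-C6 has to form and C5-C6 drops to a single bond in the reaction `O[NH:9][C:7](=[CH2:4])[CH:5]=[CH2:6]>>O[N@H+:9]1[CH2:6][CH-:5][C:7]1=[CH2:4]`. A carbon-nitrogen bond forms and a carbon-carbon double bond becomes a single bond: this pattern the step shares with the other members of its class, steps that start from one molecule, all from a public data set, all recomputed alike. The sorting looks at the changing bonds and at which of them share an atom, at nothing beyond in the molecule; the members hold up to 10 non-hydrogen atoms.

What does the reactant carry at these atoms? The reactant `[CH2:6]=[CH:5][C:7](=[CH2:4])[NH:9]O` is an open chain of four carbons with two double bonds, one between C4 and C7, the other between C5 and C6. C7 and C5 are the inner carbons of the chain, C4 and C6 its methylene ends. C7 bears no hydrogen, and its third neighbour is N9. N9 carries a hydroxyl group and one hydrogen. C5 carries one hydrogen. No ring is drawn, and no atom bears a formal charge.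

Does anything have to break? No bond breaks as drawn. N9 and C6 stand at the two ends of the stretch N9, C7, C5, C6, so the new bond closes a ring.

What is new in the product? The product `[CH2:4]=[C:7]1[CH-:5][CH2:6][N@@H+:9]1O` holds a four-membered ring of N9, C6, C5 and C7, with the double bond from C7 to C4 standing outside it. N9 now has four neighbours and bears a formal positive charge. C5 bears a formal negative charge, and C6 is a ring methylene.

Barriers from the minimum at the reactant end of the path, in electronic energy, in the gas phase, on geometries optimised at B3LYP-D3(BJ)/def2-SVP. This step's barrier reads 64.5 kcal/mol at B3LYP-D3(BJ)/def2-SVP and 65.5 kcal/mol at ωB97M-V/def2-TZVP, a move by +1.0 kcal/mol. The 96 steps of its class computed alike show -0.5 kcal/mol in the median for that change, eight of ten between -3.4 kcal/mol and +2.8 kcal/mol: this step lies inside that span. A small median move, -0.5 kcal/mol: the allowance is what to mind; for a next step computed alike expect the barrier at ωB97M-V/def2-TZVP within 3.3 kcal/mol of its barrier at B3LYP-D3(BJ)/def2-SVP plus the class's median: in the class itself that held for eight of ten or more of the steps. With nothing added this step's barriers at B3LYP-D3(BJ)/def2-SVP and at ωB97M-V/def2-TZVP lie 1.0 kcal/mol apart; the sum with the median, 64.0 kcal/mol, is 1.5 kcal/mol off, within the allowance; on this step the median added makes the miss larger, not smaller. This step is itself among the 96 steps counted.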